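The ethyl member: `CC[N+:8](=[CH2:4])[O-:3].CO[CH:9]=[CH2:6]>>CC[N:8]1[CH2:4][CH2:6][C@H:9](OC)[O:3]1`

The phenyl member: `c1ccc([N+:8](=[CH2:4])[O-:3])cc1.CO[CH:9]=[CH2:6]>>CO[C@H:9]1[O:3][N:8](c2ccccc2)[CH2:4][CH2:6]1`

The two reactions shown share their class: either one, taken from left to right as drawn, is a 1,3-dipolar cycloaddition of a nitrone to an alkene.

The single change between the two structures is the group on N8: ethyl in the ethyl member, phenyl in the phenyl member. Each left-hand side holds two separate molecules. One is the nitrone: N8 carries a formal plus charge, has a double bond to the methylene carbon C4 and a single bond to O3, and O3 carries a formal minus charge. The other is the alkene, with C6-C9 as its double bond, a methoxy group on C9 and C6 as the methylene end. Each right-hand side holds one neutral molecule, with a ring of five atoms running N8, C4, C6, C9, O3 and back to N8. The new bonds are C4-C6 and O3-C9. C4-N8 drops to a single bond, and C6-C9 drops to a single bond. The formal charges on N8 and O3 are gone. The changed group sits directly on N8 on both sides of each reaction, through a methylene carbon in the ethyl member and through a ring carbon in the phenyl member. N8 is one end of C4-N8, so the group stands on an atom whose bonds change.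

The four reaction energies are electronic energies, computed at B3LYP-D3(BJ)/def2-SVP; right-hand side less left-hand side, taken between the separate, relaxed molecules of the two sides: that is either member's reaction energy; two reaction energies within 1.0 kcal/mol of each other are too close to call; otherwise the more negative one is named as the lower; the same structures, those optimised in the gas phase, are used in both media. Taken in the gas phase, the reaction energy is -35.1 kcal/mol in the ethyl member's case and -41.1 kcal/mol in the phenyl member's; the phenyl member's reaction energy is the lower of the two, by 6.0 kcal/mol. The ethyl member has a reaction energy of -31.4 kcal/mol in a conductor-like polarizable continuum model of acetonitrile, the phenyl member one of -37.8 kcal/mol; the difference comes to 6.4 kcal/mol, and the lower value belongs to the phenyl member. On paper, the phenyl member's reaction forwards and the ethyl member's backwards add up to an exchange, whose energy is the phenyl member's reaction energy less the ethyl member's. From the gas phase to the conductor-like model of acetonitrile, +3.7 kcal/mol is the shift of the ethyl member's reaction energy and +3.3 kcal/mol that of the phenyl member's; the difference between the two changes by 0.4 kcal/mol, from -6.0 kcal/mol to -6.4 kcal/mol. In this class, where 542 pairs of 654 reactions are counted, signs aside, the median is 4.0 kcal/mol for a reaction energy's shift and 0.7 kcal/mol for a difference's change, and 1.4 kcal/mol bounds the change in eight pairs out of ten; for the 389 pairs that can be ranked in the gas phase, the ranking in the conductor-like model of acetonitrile is the same in 333, reversed in none and too close to call in 56; the pairs counted for the class include this pair. If a pair is a new one of this class, the difference in the gas phase is kept as the estimate in the conductor-like model of acetonitrile, with 1.4 kcal/mol either way covering eight cases out of ten; the lower member stays the lower in 333 of 389 pairs that can be ranked; single reaction energies are shifted at least twice as much, 4.0 kcal/mol against 0.7 kcal/mol in the median; the accuracy of the continuum model is not what these counts test. The rule, applied to this pair, misses by 0.4 kcal/mol, within the 1.4 kcal/mol allowed; the ranking is the same both times: the phenyl member lies lower in the gas phase and in the conductor-like model of acetonitrile.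

How often such an estimate holds was counted on some computed cases of the class; for further cases it may hold less often.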